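On seeing `c1c(cccn1)/C=C/c1cc(C(C)C)[c:1]([O-:7])c(c1)C(C)C.[CH3:6][Br:5]>>c1c(/C=C/c2cc(C(C)C)[c:1](c(C(C)C)c2)[O:7][CH3:6])cncc1.[Br-:5]` the forecaster thought of a backside attack at a methyl carbon. The forecaster pictured O7 reaching C6 opposite Br5, with bromide leaving in a single step. In kind, the step is an SN2 attack on an alkyl halide by an aryloxide.

How high should the barrier be? The forecaster reasoned that the phenoxide charge would be spread into the ring. It expected the styryl link and the pyridine ring to spread that charge further. The forecaster judged that O7 would then be a softer and weaker nucleophile than a simple alkoxide. The forecaster argued that attack would have to give up part of that delocalization. The forecaster reasoned that a small methyl carbon would stay open to attack, though the two isopropyl groups should restrict the approach. Those groups should also donate a little electron density, and that should partly offset the delocalization. A strong carbon-oxygen bond should form and bromide should leave as a good, stable ion, so the step should clearly release energy. From these arguments the forecaster inferred a single figure for the barrier.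

How long should the two changing bonds be at the transition state? The forecaster expected C6-Br5 to be stretched beyond its normal length. It reasoned that O7-C6 would remain well longer than a finished ether bond. It guessed one figure for each.

Coordinates and energies were obtained with a neural network potential, OrbMol v2. As to the convention, energies are gas-phase electronic energy, counted from the complex of the two partners, unless noted.

How high is the climb? The calculation puts the step at a 15.5 kcal/mol barrier. The blind guess of 13.0 kcal/mol for the barrier ended up 2.5 kcal/mol too low. The path started from one starting conformer.

What shape do the reacting atoms take? They stand with O7-C6-Br5 at 178° at the transition state. GFN2-xTB yielded both the charges and the Wiberg bond orders. The two bonds under change show O7-C6 with a bond order of 0.33 in the transition state and C6-Br5 with a bond order of 0.55. On the other side of O7, the link to the ring shows C1-O7 with a bond order of 1.30.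

And the length of the bond to bromine? The bromomethane has C6-Br5 at 1.95 Å at the reactant end of the path, against C6-Br5 at 2.39 Å at the transition state. The guess of 2.33 Å for C6-Br5 proved 0.06 Å too short.

That leaves the new bond to the methyl carbon. The ether has O7-C6 at 1.44 Å in the path's last minimum, against O7-C6 at 2.01 Å in the transition state. The guess of 2.03 Å for O7-C6 lay 0.02 Å too long. The potential mimics ωB97M-V/def2-TZVPD.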